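Let us start with what stands on the board. The diene is `CC[C:2]([CH:3]=[CH2:7])=[CH2:1]`: the ethyl group sits on C2, and the methylene end C1 is bonded right next to it, while C3 bears a hydrogen and joins C7, the other methylene end. Its partner is `O=[N+]([O-])[CH:9]=[CH2:8]`, and the two carbons of its double bond carry different things: C9 bears the nitro group and C8 is a methylene end.

Now the fork. Joining C7 to C8 and C1 to C9 gives the meta pairing, with the nitro-bearing C9 one carbon away from C2: `CC[C:2]([CH:3]=[CH2:7])=[CH2:1].O=[N+]([O-])[CH:9]=[CH2:8]>>CC[C:2]1=[CH:3][CH2:7][CH2:8][C@@H:9]([N+](=O)[O-])[CH2:1]1`. Joining C7 to C9 and C1 to C8 gives the para pairing, with C9 across the ring from C2: `CC[C:2]([CH:3]=[CH2:7])=[CH2:1].O=[N+]([O-])[CH:9]=[CH2:8]>>CC[C:2]1=[CH:3][CH2:7][C@@H:9]([N+](=O)[O-])[CH2:8][CH2:1]1`. Either way two new bonds form and a ring of six atoms closes. In the diene, C3-C2 rises to a double bond, while C7-C3 and C2-C1 each drop to a single bond. In the partner, C8-C9 drops to a single bond. Each pairing goes by two names, exo and endo, and that makes four paths from one pair of molecules. The meta paths end in `CCC1=CCC[C@@H]([N+](=O)[O-])C1` and `CCC1=CCC[C@H]([N+](=O)[O-])C1`, and both para paths end in `CCC1=CC[C@@H]([N+](=O)[O-])CC1`. The two meta drawings are mirror images, and the hand drawn is arbitrary: each path, meta or para, gives both enantiomers of its product.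

So what is open? How far have the new bonds come at each transition state? How high is each barrier? Does the choice of meta or para make a difference to the barrier, and does the choice of exo or endo?

We need one definition for the bonds: bond orders are Wiberg bond orders in the IAO basis, at B3LYP-D3(BJ)/def2-SVP. Take exo meta to begin with. C7-C8 has covered 41% of the way to its product bond order at the transition state of the exo meta path, and C1-C9 has covered 26% of the way to its product bond order. On average the two forming bonds stand at 33% of their change in bond order, with a synchronicity of 0.76 at the transition state of the exo meta path.

For the heights we need one convention as well: the level is ωB97M-V/def2-TZVP//B3LYP-D3(BJ)/def2-SVP in the gas phase and the energies are given in electronic energy, unless something else is named; a barrier is counted from the separated molecules. Here the calculation comes to a barrier on the exo meta path of 15.8 kcal/mol in electronic energy above the separated molecules at ωB97M-V/def2-TZVP//B3LYP-D3(BJ)/def2-SVP in the gas phase.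

We stay with the meta pairing and turn to the endo name. C7-C8 has covered 40% of the way to its product bond order at the transition state of the endo meta path, and C1-C9 has covered 24% of the way to its product bond order. On average the two forming bonds stand at 32% of their change in bond order, with a synchronicity of 0.75 at the transition state of the endo meta path. This path has a barrier on the endo meta path of 14.3 kcal/mol in electronic energy above the separated molecules at ωB97M-V/def2-TZVP//B3LYP-D3(BJ)/def2-SVP in the gas phase.

Now the para pairing, where C7 meets C9 and C1 meets C8, exo to begin with. C7-C9 has covered 24% of the way to its product bond order at the transition state of the exo para path, and C1-C8 has covered 43% of the way to its product bond order. On average the two forming bonds stand at 33% of their change in bond order, with a synchronicity of 0.71 at the transition state of the exo para path. The climb here comes out as a barrier on the exo para path of 15.2 kcal/mol in electronic energy above the separated molecules at ωB97M-V/def2-TZVP//B3LYP-D3(BJ)/def2-SVP in the gas phase.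

That leaves endo para. C7-C9 has covered 22% of the way to its product bond order at the transition state of the endo para path, and C1-C8 has covered 40% of the way to its product bond order. On average the two forming bonds stand at 31% of their change in bond order, with a synchronicity of 0.70 at the transition state of the endo para path. The computed saddle point gives a barrier on the endo para path of 14.2 kcal/mol in electronic energy above the separated molecules at ωB97M-V/def2-TZVP//B3LYP-D3(BJ)/def2-SVP in the gas phase.

Let us put the two endo paths side by side. The barrier in electronic energy above the separated molecules at ωB97M-V/def2-TZVP//B3LYP-D3(BJ)/def2-SVP in the gas phase of the endo para path and that of the endo meta path lie 0.1 kcal/mol apart, which counts as about the same. Which of the two has the edge? The endo para path and the endo meta path lie too close to name a winner. Across the whole series we are looking at a range of 1.6 kcal/mol between the lowest and the highest value of the barrier in electronic energy above the separated molecules at ωB97M-V/def2-TZVP//B3LYP-D3(BJ)/def2-SVP in the gas phase in the series.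

What does the name exo or endo do within the meta pairing? The barrier in electronic energy above the separated molecules at ωB97M-V/def2-TZVP//B3LYP-D3(BJ)/def2-SVP in the gas phase on the endo meta path, 14.3 kcal/mol, is lower than that on the exo meta path, 15.8 kcal/mol. And within the para pairing? The barrier in electronic energy above the separated molecules at ωB97M-V/def2-TZVP//B3LYP-D3(BJ)/def2-SVP in the gas phase of the endo para path and that of the exo para path lie 0.9 kcal/mol apart, which counts as about the same. How do the two exo paths compare? The barrier in electronic energy above the separated molecules at ωB97M-V/def2-TZVP//B3LYP-D3(BJ)/def2-SVP in the gas phase on the exo para path, 15.2 kcal/mol, and that on the exo meta path, 15.8 kcal/mol, are about the same.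

Next, the shape of the saddle points. In the para pairing, which new bond has come further? At the transition state of the exo para path, C1-C8 is further along than C7-C9, and at the transition state of the endo para path, C1-C8 is further along than C7-C9. What of endo meta? At the transition state of the endo meta path, C1-C9 is less advanced than C7-C8. Where do these saddle points stand along their paths? The transition state is early in all four paths.

That leaves the ring products themselves. In rising order of the reaction energy in electronic energy between the separate, relaxed molecules of the two sides at ωB97M-V/def2-TZVP//B3LYP-D3(BJ)/def2-SVP in the gas phase: the exo meta path, -52.0 kcal/mol, and the exo para path, -51.9 kcal/mol, and the endo meta path, -51.5 kcal/mol, and the endo para path, -51.5 kcal/mol, about the same. The gap between the two meta values here, like that between the two para values, can only come from the conformers computed.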